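`C[CH:9]([O:3]N)[CH2:8][NH:2]N`

What has to be made and broken at C9-N2, C8-O3, C9-O3 and C8-N2 in `C[CH:9]([O:3]N)[CH2:8][NH:2]N>>C[CH:9]([NH:2]N)[CH2:8][O:3]N`? A carbon-nitrogen bond forms, a carbon-oxygen bond forms, a carbon-nitrogen bond breaks and a carbon-oxygen bond breaks: this pattern the step shares with the other members of its class, steps that start from one molecule, all from two public data sets, all recomputed alike. The sorting looks at the changing bonds and at which of them share an atom, at nothing beyond in the molecule; the members hold up to 10 non-hydrogen atoms.

What is the reactant? It is an open chain of three carbons, neutral as drawn and with no ring. A methyl group stands on C9, a carbon with one hydrogen, and C9 is bonded to C8, a methylene carbon.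

What stands on the two reacting carbons? O3 is bonded to C9 and carries a terminal amino group through an oxygen-nitrogen single bond, and it bears no hydrogen. N2 is bonded to C8, bears one hydrogen and carries a terminal amino group through a nitrogen-nitrogen single bond. The two reacting heteroatoms therefore stand on neighbouring carbons, one on each.

Which bonds change? C9-O3 breaks and C8-N2 breaks. C9-N2 forms and C8-O3 forms. At the saddle point the reacting atoms C9, O3, C8 and N2 form a ring of four atoms.

What is new in the product? In `C[CH:9]([CH2:8][O:3]N)[NH:2]N`, C9 now bears N2 with its amino group, and C8 now bears O3 with its amino group.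

Gas phase, electronic energies, barriers from the minimum at the reactant end of the path; the geometries come from B3LYP-D3(BJ)/def2-SVP. This step's barrier is 83.7 kcal/mol at B3LYP-D3(BJ)/def2-SVP and 86.0 kcal/mol at ωB97M-V/def2-TZVP: it moves by +2.3 kcal/mol. For that change the class's median is +1.4 kcal/mol over 107 steps computed alike; eight of ten lie between -1.9 kcal/mol and +6.9 kcal/mol; this step lies inside that span. The class's median move, +1.4 kcal/mol, is smaller than the allowance, so it is the allowance that counts; take the barrier at B3LYP-D3(BJ)/def2-SVP of a next step computed alike and add the median of its class; the barrier at ωB97M-V/def2-TZVP should lie within 5.5 kcal/mol of that: the sum lay that near in eight of ten or more of the steps counted. If nothing is added, this step's barrier at B3LYP-D3(BJ)/def2-SVP is 2.3 kcal/mol off the one at ωB97M-V/def2-TZVP; adding the median gives 85.1 kcal/mol and leaves 0.9 kcal/mol: within the allowance. This step is one of the 107 steps counted.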